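Let us take this case slowly, and begin with what the forecaster had in hand. It had the two drawn structures, `C=C[CH:9]([OH:4])C[C:8](C)=[O:1]` and `C=CC(=O)CC(C)O`, the list of bonds that change, and the method to be used. It had no energy, no length and no bond order of the calculation. You are in the same position for the next few minutes, so look at the drawing with me.

What does the drawing say? C9 carries a vinyl group, the hydrogen H9 and the hydroxyl oxygen O4, which in turn carries H4. One methylene group further along the chain sits C8, with a methyl group and the carbonyl oxygen O1. In the product the roles are exchanged. C8-H9 forms and O1-H4 forms. C9-H9 breaks and O4-H4 breaks. C9-O4 rises to a double bond, and C8-O1 drops to a single bond. An alcohol and a ketone trade places inside one molecule, and the reacting atoms form a ring of six atoms at the transition state.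

Now the forecast. The forecaster reasoned that a carbon-bound hydrogen would have to cross from one carbon to the other while the hydroxyl hydrogen is passed between the oxygens, with no catalyst to help. It thought that this would be demanding because the bond to be broken at C9 is strong and both carbons would have to rehybridise. From that the forecaster inferred its value for the barrier. For the geometry, the forecaster argued that the vinyl group would give a conjugated ketone on the product side. It reasoned that H9 would shuttle between two carbons of much the same kind, and it guessed that the transition state would be central. The forecaster pictured the bond from C9 to H9 as stretched only moderately, and it expected the new bond from C8 to H9 to be the longer of the two.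

What does the calculation say? Start with geometry, and with the hydrogen that travels between the carbons. At the outset the optimised structure has a C9-H9 distance of 1.11 Å at the reactant end of the path. At the top of the path you find a C9-H9 distance of 1.60 Å at the transition state. The forecast of 1.33 Å for C9-H9 is 0.27 Å shorter than the calculated value. And the bond on the receiving side? There the saddle point shows a C8-H9 distance of 1.47 Å. On this second length, the forecast of 1.42 Å for C8-H9 is 0.05 Å shorter than the calculated value and counts as a hit. But the guess that C8-H9 would be longer than C9-H9 does not hold: at the saddle point it is the shorter bond. The hydrogen between the oxygens is described by an O4-H4 distance of 1.11 Å and an O1-H4 distance of 1.35 Å.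

Lengths alone do not tell you how far a bond has changed, so we turn to bond orders, and you need a convention for them: the charges are IAO charges and the bond orders are of Wiberg's kind, in the IAO basis, at B3LYP-D3(BJ)/def2-SVP. For the two bonds to H9, C9-H9 has made 62% of its change in bond order at the transition state, and C8-H9 has made 49% of its change in bond order. For the two bonds to H4, O4-H4 has made 35% of its change in bond order, and O1-H4 has made 35% of its change in bond order. How do the four look as a set? Here the four forming and breaking bonds have made 45% of their change in bond order on average, and the analysis assigns a synchronicity of 0.85 at the transition state. As for the course of the path, the path runs in one stage. Where on the path does the saddle point lie? The blind forecast that the transition state would be central holds: the saddle point is central.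

How does charge move with H9? The reactant carries 0.11 e on H9 at the reactant end of the path, and the saddle point has -0.01 e on H9 at the transition state. On the carbon it leaves, you go from 0.12 e on C9 at the reactant end of the path to 0.31 e on C9 at the transition state.

That leaves the energies, and again a convention comes ahead of any number: the level is ωB97M-V/def2-TZVP//B3LYP-D3(BJ)/def2-SVP in the gas phase and the energies are given in electronic energy, unless something else is named; a barrier is counted from the minimum at the reactant end of the path. Between the two ends the calculation finds a -0.9 kcal/mol reaction energy in electronic energy between the minima at the two ends of the path at ωB97M-V/def2-TZVP//B3LYP-D3(BJ)/def2-SVP in the gas phase. How high is the climb? With the geometry method itself you get a barrier in electronic energy above the minimum at the reactant end of the path at B3LYP-D3(BJ)/def2-SVP in the gas phase that comes to 53.4 kcal/mol. The reference value is a barrier in electronic energy above the minimum at the reactant end of the path at ωB97M-V/def2-TZVP//B3LYP-D3(BJ)/def2-SVP in the gas phase that comes to 58.0 kcal/mol. Set against it, the blind forecast of 33.0 kcal/mol for the barrier in electronic energy above the minimum at the reactant end of the path at ωB97M-V/def2-TZVP//B3LYP-D3(BJ)/def2-SVP in the gas phase lies 25.0 kcal/mol under the calculated value.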